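`COC(OC)/[CH:1]=[CH:3]/[CH2:6][S@+:9](C)[CH2-:5]`

Ring first: at the saddle point the reacting atoms C1, C3, C6, S9 and C5 form a ring of five atoms, and every bond that changes lies in it. The reaction as drawn: `COC(OC)/[CH:1]=[CH:3]/[CH2:6][S@+:9](C)[CH2-:5]>>COC(OC)[C@H:1]([CH2:5][S:9]C)[CH:3]=[CH2:6]`. The step drawn here, read from left to right, is a [2,3]-sigmatropic rearrangement of an allylic sulfonium or ammonium ylide.

Reactant, for my notes. S9 is the sulfur and carries the formal plus charge. It holds three carbons: a methyl group, C5 and C6. C5 is a methylene end with the formal minus charge, right next to S9, and the molecule as a whole is neutral. C6 is a methylene carbon linking S9 to the alkene. The double bond runs between C3 and C1 and is drawn trans, with C6 on C3 and the substituent of C1 on opposite sides. That substituent is a carbon with one hydrogen and two methoxy groups, and it stands outside the five reacting atoms. S9 is drawn as a stereocentre, with the methyl group, C5, C6 and its lone pair around it.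

Now the changes. C1-C5 forms, a new carbon-carbon bond between the methylene end and the alkene carbon with the methoxy-bearing substituent. C6-S9 breaks. C3-C6 rises to a double bond. C1-C3 drops to a single bond.

New in the product: C1 is a stereocentre bearing one hydrogen, the methoxy-bearing carbon, C5, and a vinyl group made of C3 and C6. S9 is a neutral sulfide sulfur between C5 and the methyl group, and both formal charges are gone.

Both barriers count from the reactant at its lowest located minimum, at B3LYP-D3(BJ)/def2-SVP in the gas phase, with geometries and harmonic frequencies of that level; in this class one molecule passes through the saddle point. Added here is the change in zero-point energy, the energy that a molecule's vibrations keep even at absolute zero. A correction of -0.7 kcal/mol leads from 1.7 kcal/mol in electronic energy to 1.0 kcal/mol with zero-point energy. Over 31 counted reactions of the class: a median of -0.8 kcal/mol, -1.2 kcal/mol to -0.5 kcal/mol for four in five. Taking 0.8 kcal/mol off the electronic barrier of each of these reactions gave the one with zero-point energy to within 0.4 kcal/mol in at least four cases in five: the margin to keep. Here: 0.9 kcal/mol with the median correction, 1.0 kcal/mol by the calculation: 0.1 kcal/mol apart, inside the margin.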